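`CC(C)(C)[N:8]=[N+:7]=[N-:4].C1[CH:2]=[CH:5]1`

Which bonds have to be made and broken among N8, N7, N4, C2 and C5 in `CC(C)(C)[N:8]=[N+:7]=[N-:4].C1[CH:2]=[CH:5]1>>CC(C)(C)[N:8]1[N:7]=[N:4][C@@H:5]2C[C@H:2]12`? As drawn, from left to right, this step is a 1,3-dipolar cycloaddition of an azide to an alkene.

N8-C2 and N4-C5 are the two new bonds. No pair of labelled atoms loses its bond outright. N8-N7 drops to a single bond, and C2-C5 drops to a single bond.

What stands on the left? The azide `CC(C)(C)[N:8]=[N+:7]=[N-:4]` holds a chain of three nitrogens, N8, N7 and N4, with a formal positive charge on N7 and a formal negative charge on N4. Its partner `[CH:5]1=[CH:2]C1` is cyclopropene, a ring of three carbons: C2, C5 and one unlabelled methylene carbon, with the double bond between C2 and C5.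

What sits at the reacting atoms? N8 carries a tert-butyl group, and N4 is the open end of the chain, bonded to N7 alone. C2 and C5 each carry one hydrogen and the methylene carbon.

What stands on the right? The product `CC(C)(C)[N:8]1[N:7]=[N:4][C@@H:5]2C[C@@H:2]21` is one molecule, and its nitrogens bear no formal charge. N8, N7, N4, C5 and C2 make a ring of five atoms, with a double bond between N7 and N4. This ring shares C2-C5 with the ring of three carbons. C2 and C5 are stereocentres on this side.

Each reaction energy is taken between the separate, relaxed molecules of the two sides; both levels are run on one set of geometries, from B3LYP-D3(BJ)/def2-SVP; all energies are electronic energies in the gas phase. From M06-2X/def2-TZVP to ωB97M-V/def2-TZVP this step's reaction energy goes from -51.1 kcal/mol to -54.9 kcal/mol; the shift is -3.8 kcal/mol. Among the 636 steps counted for this class, the median shift is -3.4 kcal/mol, with eight of ten between -4.0 kcal/mol and -2.8 kcal/mol; among those counted, this step lies inside that span. On a further step of the class, the reaction energy at ωB97M-V/def2-TZVP is estimated as the one at M06-2X/def2-TZVP less 3.4 kcal/mol, with a margin of 0.6 kcal/mol (how far that span reaches from its median); such a margin covers the move from one level to the other and says nothing of the error left at the second. On this step: -51.1 kcal/mol less 3.4 kcal/mol gives -54.5 kcal/mol; the value computed at ωB97M-V/def2-TZVP is -54.9 kcal/mol, a gap of 0.4 kcal/mol, inside the margin.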